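The question is how far the barrier and the reaction energy of this step differ from one level of theory to the next. The drawing `COC[C@@H]1C[C@H:7]2[N:4]=[N:6][C@@H:5]1[CH:1]=[N:9]2>>COC[C@@H]1C[CH:7]=[N:9][CH:1]=[CH:5]1.[N:6]#[N:4]` has C5 and C7 as bridgeheads of a bicyclic reactant, joined by three bridges of two atoms each. One bridge is N6 and N4, a second is C1 and N9, and the third is a pair of carbons. In that third bridge a methoxymethyl group stands on the ring carbon bonded to C5, and the methylene carbon is bonded to C7. Two bonds break: C5-N6 breaks and N4-C7 breaks, and the two nitrogens leave as dinitrogen. C5-C1 rises to a double bond, C7-N9 rises to a double bond, N4-N6 rises to a triple bond, and N9-C1 drops to a single bond. The product ring has six members and keeps the methoxymethyl group.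

The step drawn here, read from left to right, is a retro-Diels-Alder loss of dinitrogen from the bicyclic adduct of an azine and an alkene.

The saddle point and the minima on both sides were optimised at B3LYP-D3(BJ)/def2-SVP, and every other level here is a single point on those structures. How high is the barrier of this step, what is its reaction energy, and what does each of the other levels give for them?

Barriers are counted from the reactant at its lowest located minimum; unless something else is named they are given in electronic energy, in the gas phase, at B3LYP-D3(BJ)/def2-SVP. The calculation gives a barrier in electronic energy above the reactant at its lowest located minimum at B3LYP-D3(BJ)/def2-SVP in the gas phase that comes to 9.1 kcal/mol. For the whole step there is a reaction energy in electronic energy between the separate, relaxed molecules of the two sides at B3LYP-D3(BJ)/def2-SVP in the gas phase that comes to -30.2 kcal/mol.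

The same functional with another basis set comes next. Here the step has a barrier in electronic energy above the reactant at its lowest located minimum at B3LYP-D3(BJ)/def2-TZVP//B3LYP-D3(BJ)/def2-SVP in the gas phase that comes to 7.9 kcal/mol. Its two sides stand at a reaction energy in electronic energy between the separate, relaxed molecules of the two sides at B3LYP-D3(BJ)/def2-TZVP//B3LYP-D3(BJ)/def2-SVP in the gas phase that comes to -35.6 kcal/mol. Set against B3LYP-D3(BJ)/def2-SVP, B3LYP-D3(BJ)/def2-TZVP//B3LYP-D3(BJ)/def2-SVP lowers the barrier, counted from the reactant at its lowest located minimum, by 1.2 kcal/mol, both in electronic energy in the gas phase.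

Another functional enters with M06-2X/6-311+G(d,p). The computed step now has a barrier in electronic energy above the reactant at its lowest located minimum at M06-2X/6-311+G(d,p)//B3LYP-D3(BJ)/def2-SVP in the gas phase that comes to 11.7 kcal/mol. Its two sides stand at a reaction energy in electronic energy between the separate, relaxed molecules of the two sides at M06-2X/6-311+G(d,p)//B3LYP-D3(BJ)/def2-SVP in the gas phase that comes to -33.5 kcal/mol. Set against B3LYP-D3(BJ)/def2-SVP, M06-2X/6-311+G(d,p)//B3LYP-D3(BJ)/def2-SVP raises the barrier, counted from the reactant at its lowest located minimum, by 2.5 kcal/mol, both in electronic energy in the gas phase.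

The basis set is then exchanged, giving M06-2X/def2-TZVP. For this pair of structures the calculation has a barrier in electronic energy above the reactant at its lowest located minimum at M06-2X/def2-TZVP//B3LYP-D3(BJ)/def2-SVP in the gas phase that comes to 11.4 kcal/mol. Beside it stands a reaction energy in electronic energy between the separate, relaxed molecules of the two sides at M06-2X/def2-TZVP//B3LYP-D3(BJ)/def2-SVP in the gas phase that comes to -35.0 kcal/mol. Set against B3LYP-D3(BJ)/def2-SVP, M06-2X/def2-TZVP//B3LYP-D3(BJ)/def2-SVP raises the barrier, counted from the reactant at its lowest located minimum, by 2.2 kcal/mol, both in electronic energy in the gas phase.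

Two levels remain. One yields a barrier in electronic energy above the reactant at its lowest located minimum at ωB97M-V/def2-TZVP//B3LYP-D3(BJ)/def2-SVP in the gas phase that comes to 12.8 kcal/mol. With it goes a reaction energy in electronic energy between the separate, relaxed molecules of the two sides at ωB97M-V/def2-TZVP//B3LYP-D3(BJ)/def2-SVP in the gas phase that comes to -33.2 kcal/mol. Set against B3LYP-D3(BJ)/def2-SVP, ωB97M-V/def2-TZVP//B3LYP-D3(BJ)/def2-SVP raises the barrier, counted from the reactant at its lowest located minimum, by 3.7 kcal/mol, both in electronic energy in the gas phase.

The other yields a barrier in electronic energy above the reactant at its lowest located minimum at ωB97X-D/def2-SVP//B3LYP-D3(BJ)/def2-SVP in the gas phase that comes to 14.0 kcal/mol. With it goes a reaction energy in electronic energy between the separate, relaxed molecules of the two sides at ωB97X-D/def2-SVP//B3LYP-D3(BJ)/def2-SVP in the gas phase that comes to -28.6 kcal/mol. Set against B3LYP-D3(BJ)/def2-SVP, ωB97X-D/def2-SVP//B3LYP-D3(BJ)/def2-SVP raises the barrier, counted from the reactant at its lowest located minimum, by 4.9 kcal/mol, both in electronic energy in the gas phase.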